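`CC(=O)c1ccc([C@H:4]([CH:2]=[CH2:3])[O:1][C:5]#[N:8])cc1`

C4 is the benzylic carbon of the reactant: it carries one hydrogen, a benzene ring with an acetyl group para to it, a vinyl group made of C2 and C3, and the oxygen O1. O1 is bonded to C5, and C5 is triple-bonded to N8, which makes up a cyanate group. C3 is the unsubstituted methylene end of the vinyl group. The reaction as drawn is `CC(=O)c1ccc([C@H:4]([CH:2]=[CH2:3])[O:1][C:5]#[N:8])cc1>>CC(=O)c1ccc(/[CH:4]=[CH:2]/[CH2:3][N:8]=[C:5]=[O:1])cc1`. N8-C3 forms and O1-C4 breaks, while C2-C3 drops to a single bond, C5-N8 drops to a double bond, and C4-C2 and O1-C5 rise to double bonds. C5 ends up between N8 and O1 as the centre of an isocyanate group. At the transition state the six atoms N8, C5, O1, C4, C2 and C3 form a ring. The step drawn here, read from left to right, is a [3,3]-sigmatropic rearrangement of an allylic cyanate or thiocyanate to an isocyanate or isothiocyanate.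

From the structures the forecaster reasoned that one transition state would link the two ends with no intermediate, and that the path would run in one stage. The forecaster reasoned that loosening O1-C4 would build positive character at C4 and that the aryl ring would delocalize it. The forecaster assumed that the acetyl group would dampen this help only somewhat. The forecaster judged N8 a weak nucleophile toward the unsubstituted C3; it reasoned that N8-C3 would trail O1-C4. A downhill reaction should pull the transition state toward the reactant side, while the stretching of O1-C4 needed before N8 reaches C3 should push it back. The forecaster concluded that the transition state would be central. The forecaster judged the step facile, and it reasoned that the benzylic position of C4 would lower the barrier further.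

What follows is electronic energy at B3LYP-D3(BJ)/def2-SVP in the gas phase, with each barrier counted from the minimum at the reactant end of the path, wherever nothing else is named, and the bond orders are of Wiberg's kind, in the IAO basis. How many stages does the path have? The blind forecast that the path would run in one stage holds: the path runs in one stage. The bonds to watch are O1-C4 and N8-C3. At 26% of the stretch of the path in which the bonds change, the electronic energy at B3LYP-D3(BJ)/def2-SVP in the gas phase is 9.6 kcal/mol above the minimum at the reactant end of the path, with N8-C3 at 2.73 Å (bond order 0.08), O1-C4 at 1.91 Å (0.43). Where does the transition state lie? The transition state lies at 31% of the stretch of the path in which the bonds change. The blind forecast that the transition state would be central does not hold: early or late is judged here by the bond orders: on average the two forming and breaking bonds have come 34% of their way at the transition state (early under 40%, late over 60%), which makes it early; the place on the way, in per cent of the stretch, is a second measure.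

How high is the transition state? The calculation gives a barrier of 15.2 kcal/mol at ωB97M-V/def2-TZVP//B3LYP-D3(BJ)/def2-SVP in the gas phase, in electronic energy, above the minimum at the reactant end of the path. The path's own level gives a barrier of 9.7 kcal/mol at B3LYP-D3(BJ)/def2-SVP in the gas phase, in electronic energy, above the minimum at the reactant end of the path. The blind forecast of 22.0 kcal/mol for the barrier in electronic energy above the minimum at the reactant end of the path at B3LYP-D3(BJ)/def2-SVP in the gas phase was 12.3 kcal/mol too high.

Do O1-C4 and N8-C3 change together or one after the other? The blind forecast that O1-C4 would change before N8-C3 along the path holds: along the path N8-C3 lags behind O1-C4. O1-C4 has made half of its change by 26% of the stretch of the path in which the bonds change, and N8-C3 has made half of its change by 69% of that stretch.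

Attention returns to N8-C3 and O1-C4. At 98% of the stretch of the path in which the bonds change, the electronic energy at B3LYP-D3(BJ)/def2-SVP in the gas phase is 19.7 kcal/mol below the minimum at the reactant end of the path, with N8-C3 at 1.53 Å (bond order 0.88), O1-C4 at 2.69 Å (0.01). The path goes on beyond the point at 98% of that stretch: the energy there is still 15.3 kcal/mol above the minimum at the product end of the path. The step carries a reaction energy of -35.0 kcal/mol at B3LYP-D3(BJ)/def2-SVP in the gas phase, in electronic energy, between the minima at the two ends of the path. B3LYP-D3(BJ)/def2-SVP puts this step's reaction energy too low: on the same geometries ωB97M-V/def2-TZVP gives -28.8 kcal/mol.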